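Reading the drawing of `N=[C:2]=[O:4].C=[CH:3][NH:6]O>>[H]/N=[C:2](/[O:4][CH:3]=C)[NH:6]O`: C2 carries a doubly bonded O4 and a doubly bonded imino group, and C3 is a vinyl carbon with N6 next to it. The steps of one class all share one pattern of changing bonds between the same elements; in this step a carbon-nitrogen bond forms, a carbon-oxygen bond forms, a carbon-nitrogen bond breaks and a carbon-oxygen double bond becomes a single bond; the members are steps that start from two molecules, taken from a public data set and computed anew. The class takes in which changing bonds share an atom and leaves out all else in a structure; in size the members go up to 10 non-hydrogen atoms. One partner, `N=[C:2]=[O:4]`, is isocyanic acid: three non-hydrogen atoms, two double bonds, both on C2, and a single hydrogen, on the nitrogen of the imino group. The other partner, `C=[CH:3][NH:6]O`, is a hydroxylamine that carries a vinyl group on nitrogen: N6 bears one hydrogen, a hydroxyl group and C3, and C3 bears one hydrogen and the methylene end through a double bond. Neither molecule has a formal charge as drawn. At the saddle point the reacting atoms C2, O4, C3 and N6 form a ring of four atoms. Two bonds form, N6-C2 and C3-O4. One bond breaks, N6-C3. C2-O4 drops to a single bond. New in the product `[H]/N=[C:2](\[NH:6]O)[O:4][CH:3]=C` are the bonds from C2 to N6 and from O4 to C3: C2 now bears O4, N6 and the imino group, O4 links C2 to the vinyl group, and N6 bears C2 along with its hydrogen and hydroxyl group. The two barriers are taken from the separated molecules; one level serves throughout, B3LYP-D3(BJ)/def2-SVP, for geometries and harmonic frequencies too; free energies are for ideal gases at 1 atm each, 298.15 K; in this class two molecules meet at the saddle point. A Gibbs free energy of activation adds to the electronic barrier the changes in zero-point energy, thermal enthalpy and, times minus the temperature, entropy. A correction of +13.3 kcal/mol leads from this step's barrier of 61.8 kcal/mol in electronic energy to 75.1 kcal/mol in free energy. At the saddle point the two partners travel and tumble as one body; the free motion that is lost shows in the entropy term, +12.8 kcal/mol by itself. Among 120 steps of this class the correction runs from +11.8 kcal/mol to +15.4 kcal/mol in four cases of five, with +14.0 kcal/mol as its median; the step told here lies inside that range. On a further step of the class add 14.0 kcal/mol to the electronic barrier and keep a margin of 2.2 kcal/mol: that held in at least four of five counted steps. Checked on this step itself: 75.8 kcal/mol from the rule, 75.1 kcal/mol from the calculation, a distance of 0.7 kcal/mol, inside the margin.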